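`CC/[CH:5]=[CH:7]/[CH:1]=[CH2:4].N#C[C:3]#[CH:9]>>CC[C@@H:5]1[CH:7]=[CH:1][CH2:4][CH:9]=[C:3]1C#N`

`Cl/[CH:5]=[CH:7]/[CH:1]=[CH2:4].N#C[C:3]#[CH:9]>>N#C[C:3]1=[CH:9][CH2:4][CH:1]=[CH:7][C@H:5]1Cl`

Each of the two reactions drawn here, read from left to right, is a Diels-Alder reaction with an alkyne as the dienophile.

The ethyl member and the chloro member differ in one group: the ethyl member carries an ethyl group on C5 of the diene, and the chloro member carries a chlorine atom there. Everything else in the two drawings is the same. The diene is a chain of four carbons, with double bonds C5-C7 and C1-C4 joined through C1-C7, and C4 is a methylene end. The partner in both members is the alkyne, with its triple bond C9-C3; C3 carries a cyano group and C9 a hydrogen. In both members two bonds form, C4-C9 and C5-C3, and none breaks. The changed group therefore sits directly on an atom that gains a bond. C5-C7 and C4-C1 each drop to a single bond, C1-C7 rises to a double bond, and C9-C3, a triple bond in the alkyne, is a double bond in the product. Each product is a six-membered carbon ring, with C4 as its methylene. The cyano group on C3 stands next to C5, which holds a hydrogen and the ethyl group in the ethyl member's product, and a hydrogen and the chlorine atom in the chloro member's.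

All barriers here are electronic energies in the gas phase; no lower barrier is named where the two lie within 1.0 kcal/mol; either member's barrier starts from the separated molecules; no structure is optimised anew for either level: the geometries are those of B3LYP-D3(BJ)/def2-SVP.

The ethyl member's barrier stands at 17.7 kcal/mol and the chloro member's at 20.4 kcal/mol at B3LYP/def2-SVP; the gap is 2.7 kcal/mol, and the lower barrier is the ethyl member's.

At B3LYP-D3(BJ)/def2-SVP the calculation gives 10.2 kcal/mol for the ethyl member and 12.7 kcal/mol for the chloro member; between the two lies a gap of 2.5 kcal/mol, the ethyl member being the lower.

With the change of level the ethyl member's barrier moves by -7.5 kcal/mol and the chloro member's by -7.7 kcal/mol; with its sign, as the chloro member's barrier less the ethyl member's, the gap reads +2.7 kcal/mol and then +2.5 kcal/mol: a move of 0.2 kcal/mol.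

Taking the counted pairs of the class together, 215 pairs of 239 reactions, a single barrier moves by a median of 8.9 kcal/mol, the gap of a pair by a median of 0.4 kcal/mol, signs left aside; eight of ten gaps stay within 1.2 kcal/mol; where the gap is called at B3LYP/def2-SVP, in 133 pairs, the order holds at B3LYP-D3(BJ)/def2-SVP in 114, turns in none and is too close to call in 19; this pair is one of those counted.

If a further pair of this class is in question, carry the gap over from B3LYP/def2-SVP to B3LYP-D3(BJ)/def2-SVP unchanged and allow 1.2 kcal/mol, which covers eight cases of ten; a single barrier is another matter: its median move, 8.9 kcal/mol, is at least twice the gap's, 0.4 kcal/mol; these numbers are on the change of level alone, not on how true either level is.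

This pair's own move of the gap, 0.2 kcal/mol, lies within the 1.2 kcal/mol that covers eight cases of ten; the pair's order holds: the ethyl member has the lower barrier at B3LYP/def2-SVP and at B3LYP-D3(BJ)/def2-SVP.

How often such an estimate holds was counted on some computed cases of the class; for further cases it may hold less often.

With the geometries unchanged, a better level, ωB97M-V/def2-TZVP, gives barriers of 18.4 kcal/mol for the ethyl member and 20.4 kcal/mol for the chloro member.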